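What could the forecaster see, and what could it not? It saw the structures, and it saw which bonds change, but it had no energy and no distance from any calculation. The reaction as drawn is `c1c(Cl)c(ccc1[C@]1(C(N(Cc2ccc(F)cc2)C)=O)C[C@H]1C[N:6](C(C)C)CCC[CH2:1][Br:2])Cl>>c1cc(Cl)c(Cl)cc1[C@@]1(C(N(Cc2ccc(F)cc2)C)=O)[C@H](C[N+:6]2(CCC[CH2:1]2)C(C)C)C1.[Br-:2]`. The drawing shows a cyclisation in which an amine displaces bromide from its own chain. In the drawn reactant, N6 carries an isopropyl group, a cyclopropylmethyl group and a four-carbon chain, and that chain ends in C1, which bears Br2. The product holds a five-membered ring with a positively charged nitrogen, and a bromide ion stands beside it. N6-C1 forms and C1-Br2 breaks. What has to be known to judge this step? Two things: how high the barrier stands, and how long each of those bonds is at the saddle point.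

The forecaster reasoned that the lone pair on N6 would attack C1 from behind the bond to Br2. It expected a neutral molecule to give a cation and an anion with nothing around them to stabilise the charges. The forecaster argued that this separation of charge should push the barrier up. The forecaster reasoned that the intramolecular setting should limit the entropy penalty to freezing a few chain rotations, and it thought that bromide should be a good leaving group. The forecaster pictured a late transition state, so it expected C1-Br2 to be stretched well beyond its normal length. It expected N6-C1 to be fairly short, yet clearly longer than a finished bond.

Arguments of this kind fix no height and no distance, so each question needs its number. Behind both geometries and energies stands OrbMol v2 (a neural network potential). The measure is gas-phase free energy (1 atm, 298 K, Grimme's treatment of low modes), from the reactant-side minimum, if nothing else is said.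

What does the barrier come to? The calculation finds a barrier of 21.3 kcal/mol. The blind forecast of 23.0 kcal/mol for the barrier ended up 1.7 kcal/mol too high. The path was followed from one initial conformer.

What can be said of the forming bond? The Wiberg bond orders were taken from GFN2-xTB. The reference for this bond is N6-C1 measuring 1.53 Å at the product end. Next come N6-C1 with a bond order of 0.33 at the transition state and N6-C1 measuring 2.05 Å in the transition structure. The forecast of 2.05 Å for N6-C1 came out right to the printed digit.

And the breaking bond? Its reference is C1-Br2 measuring 1.96 Å at the reactant end of the path. Next come C1-Br2 with a bond order of 0.54 at the transition state and C1-Br2 measuring 2.49 Å in the transition state. The guess of 2.55 Å for C1-Br2 was 0.06 Å too long. The potential was fitted to ωB97M-V in def2-TZVPD.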